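How far along its path from the reactant to the products does the saddle point of this step lie, and where does that place the step among steps of its own class?

The answer starts with the groups on the reacting atoms, which can be read off the reaction as drawn: `FC(F)(F)[C:1]1=[C:2](C(F)(F)F)[C@@:3]2(C3CC3)O[C@@H:9]1[CH:8]=[CH:4]2>>FC(F)(F)[C:1]#[C:2]C(F)(F)F.C1CC1[c:3]1o[cH:9][cH:8][cH:4]1`. A trifluoromethyl group sits on C1 and another on C2, the two carbons of the alkene in the reactant, and neither carbon carries a hydrogen. C3 is a bridgehead carbon and bears a cyclopropyl group; its other neighbours are the bridging oxygen, C2 and C4. C9 is the opposite bridgehead and bears a hydrogen; its other neighbours are the same bridging oxygen, C1 and C8. The bridgeheads therefore differ in their substituent. C4 and C8 form the second alkene of the bicycle, and each carries one hydrogen. The cyclopropyl group on C3 stands next to C2, with its trifluoromethyl group, and next to C4, with its hydrogen.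

As drawn, from left to right, this step is a retro-Diels-Alder loss of an alkyne from a 7-oxanorbornadiene to a furan.

The reactant is one molecule and the products are two. In the bicycle, a six-membered carbon ring runs through C1, C2, C3, C4, C8 and C9, and the bridging oxygen spans C3 and C9. The two bonds that tie the alkyne fragment to the furan fragment are C3-C2 and C9-C1, and both break in the same step. No new bond forms between separate atoms; the rest of the change lies in bond orders among atoms already joined. C1-C2 rises to a triple bond, which gives the alkyne with a trifluoromethyl group at each end. In the other fragment, C3-C4 and C8-C9 gain double-bond character, and C4-C8 drops to a single bond. The oxygen keeps its bonds to C3 and C9 and becomes the ring oxygen of the five-membered furan. The cyclopropyl group stays on C3, a furan carbon next to that oxygen, and the hydrogen stays on C9, the furan carbon on the oxygen's other side.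

Energies are electronic, at B3LYP-D3(BJ)/def2-SVP in the gas phase, counted from the minimum at the reactant end of the path; how far a bond has come means the share made of its change in Wiberg bond order between the path's two ends. The step has a barrier of 31.1 kcal/mol and a reaction energy of +16.3 kcal/mol. The saddle point in numbers: C3-C2 2.33 Å (bond order 0.28) and C9-C1 2.06 Å (bond order 0.42). There the two breaking bonds have come 63% of their way on the mean; in its class, 90 steps computed alike, the median is 60% and eight of ten lie between 59% and 62%: this step lies at the upper edge of that span, within a point of its end. Halved at the median of their reaction energies, +11.2 kcal/mol, these steps show a median of 60% at the saddle points of the less uphill half and of 61% in the other half: within a point of each other: in this class the two halves do not part; this step is of the more uphill half. Beside two other classes computed alike, from the most downhill on, each with its median reaction energy and the median of how far the bonds have come at its saddle points: 273 steps of the kind a 1,3-dipolar cycloaddition of a nitrile imine to an alkene: -56.0 kcal/mol, 23%; 54 steps of the kind a ring closure of an alpha-diazoimine to a 1,2,3-triazole: -22.4 kcal/mol, 20%; this step's own class, 90 steps: +11.2 kcal/mol, 60%. Eight of ten or more of the steps of this step's class keep within 2 points of its median; allow for as much on a next step of the class.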